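In `C[SiH:5](C)[O:8]/[CH:9]=[CH:3]\[C:6](C1CC1)=[O:7]>>C[SiH:5](C)[O:7]/[C:6](C1CC1)=[CH:3]\[CH:9]=[O:8]`, Si5 carries two methyl groups and one hydrogen and is bonded to O8, and C6 carries a cyclopropyl group. The step drawn here, read from left to right, is a 1,5-shift of a silyl group between the two oxygens of a silyl enol ether of a 1,3-dicarbonyl compound. Apart from Si5, O8 has one further neighbour, C9, a vinylic carbon bearing one hydrogen. C9 is joined by a double bond to C3, which also bears one hydrogen, and C3 is joined by a single bond to C6. C6 is double-bonded to O7, so this end of the reactant is a ketone, with the cyclopropyl group and C3 as the two carbon groups on the carbonyl carbon. The other end, O8 on C9, is the silyl enol ether. As drawn, O8 and C6 stand cis across the C3-C9 double bond. Three carbons, C9, C3 and C6, separate the two oxygens, and O7 has no bond to silicon in the reactant. Six bonds change in this step. O7-Si5 forms and O8-Si5 breaks, so silicon again has four neighbours, and its two methyl groups and its hydrogen remain on it. C6-C3 rises to a double bond, and C9-O8 rises to a double bond. O7-C6 drops to a single bond, and C3-C9 drops to a single bond. None of the bonds of the three-membered ring on C6 is among those that change. In the product, C9 bears its hydrogen and a double bond to O8, which makes that end an aldehyde. O7 now bears the silyl group, and C6 bears O7, the cyclopropyl group and the new double bond to C3, with O7 and C9 cis across that bond. Both barriers are electronic energies in the gas phase, counted from the reactant at its lowest located minimum, on geometries from B3LYP-D3(BJ)/def2-SVP. The barrier of this step: 7.4 kcal/mol at B3LYP-D3(BJ)/def2-SVP; 8.3 kcal/mol at B3LYP-D3(BJ)/def2-TZVP; the move, +0.9 kcal/mol. Over 96 steps of the class, computed alike, that change has a median of +0.7 kcal/mol; its middle eight tenths run from +0.2 kcal/mol to +1.4 kcal/mol: this step lies inside that span. What to allow for on a next step of this class computed alike: 0.7 kcal/mol around the barrier at B3LYP-D3(BJ)/def2-SVP with the class's median added, as in eight of ten or more of these steps. This step's own sum, 8.1 kcal/mol, misses its barrier at B3LYP-D3(BJ)/def2-TZVP by 0.2 kcal/mol: within the allowance; with nothing added the two barriers lie 0.9 kcal/mol apart; this step is one of the 96 steps counted.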